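`Clc1ccc([N:3]=[N+:4]=[N-:9])cc1.CC(=O)[C:2]#[CH:6]`

Bonds to make: N3-C2 and N9-C6, in `Clc1ccc([N:3]=[N+:4]=[N-:9])cc1.CC(=O)[C:2]#[CH:6]>>CC(=O)[c:2]1[n:3](-c2ccc(Cl)cc2)[n:4][n:9][cH:6]1`. Two bonds form as drawn, and none is drawn as breaking. A note for later: these numbers are atom labels of the reaction, and they are separate from ring positions.

Left side, the azide: the chain N3, N4, N9 runs in a row, N3 carries the chlorophenyl ring, N4 has the formal positive charge and N9 the formal negative charge. N4 stands between N3 and N9 and takes no new bond in the drawing. Then the alkyne: C6 is the terminal carbon with the hydrogen, and C2 is the inner alkyne carbon with the acetyl group.

Right side: C2 still bears the acetyl group and is now bonded to N3, while C6 keeps its hydrogen and is now bonded to N9. The drawing thus pairs the aryl-bearing nitrogen with the acetyl-bearing carbon. The product has a five-membered ring of three nitrogens and two carbons. C2-C6 is a triple bond on the left and a ring bond on the right. The chlorine and the acetyl carbonyl are drawn alike on both sides.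

As drawn, from left to right, this step is a 1,3-dipolar cycloaddition of an azide to an alkyne.

Two things to pin down along the path: where the transition state lies, and how high it is. For these notes, unless something else is named, an energy here is an electronic energy at B3LYP-D3(BJ)/def2-SVP in the gas phase and a barrier is counted from the complex of the two partners. Also, bond orders are Wiberg bond orders in the IAO basis. The path runs in one stage.

The atoms to watch are N3 and C2, and N9 and C6. 1% into the stretch of the path in which the bonds change, the electronic energy at B3LYP-D3(BJ)/def2-SVP in the gas phase stands at 10.5 kcal/mol above the complex of the two partners; N3-C2 is 2.52 Å long (bond order 0.06), N9-C6 is 2.45 Å long (0.08).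

Where does the transition state lie? The transition state is reached at 30% of the stretch of the path in which the bonds change.

How far have the two forming bonds come at that point? The two forming bonds have made 23% of their change in bond order at the transition state, on average: by that measure (under 40% early, over 60% late) it is early; where it lies on the way, in per cent of the stretch, is another measure.

How high does that point stand? The calculation gives a 17.9 kcal/mol barrier above the complex of the two partners, in electronic energy at B3LYP-D3(BJ)/def2-SVP in the gas phase. Beside it stands a 22.6 kcal/mol barrier above the complex of the two partners, in electronic energy at ωB97M-V/def2-TZVP//B3LYP-D3(BJ)/def2-SVP in the gas phase.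

Then back to N3-C2 and N9-C6. 97% into the stretch of the path in which the bonds change, the electronic energy at B3LYP-D3(BJ)/def2-SVP in the gas phase stands at 48.0 kcal/mol below the complex of the two partners; N3-C2 is 1.46 Å long (bond order 1.14), N9-C6 is 1.38 Å long (1.29).

At 97% of that stretch the path is not yet at its end: the energy there lies 15.5 kcal/mol above the minimum at the product end of the path. Computed, the step has a reaction energy that comes to -63.5 kcal/mol between the minima at the two ends of the path, in electronic energy at B3LYP-D3(BJ)/def2-SVP in the gas phase.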